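What could a forecaster see before any calculation, and what could it not? It could see the drawn structures and the bonds that change; it could see no number of the calculation. The drawing is all there is to go on: `[CH3:9][OH:3].c1coc(C[CH:2]=[O:5])c1>>[CH2:9]=[O:3].c1coc(C[CH2:2][OH:5])c1`. The step drawn here, read from left to right, is an uncatalysed transfer of two hydrogens from an alcohol to a carbonyl group. Partner A is `[CH3:9][OH:3]`, which bears H9, O3, H3 and C9, and partner B is `[O:5]=[CH:2]Cc1ccco1`, which bears C2 and O5. Read off the drawing, H9 leaves C9 for C2 and H3 leaves O3 for O5, so H9-C9 and O3-H3 break while H9-C2 and H3-O5 form. C9 and O3 make up the heavy atoms of partner A, and C2 and O5 are the carbonyl group of partner B. In partner B a methylene group links C2 to a five-membered ring that holds one oxygen.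

The forecaster reasoned that no metal would help the transfer. It judged the transfer intrinsically expensive, mistakenly picturing both carbon centres as having to go partly planar; only C9 flattens, while C2 starts planar and has to pyramidalise. The barrier should reflect that expense. The forecaster reasoned that the same kind of bond would be exchanged on both sides, so the transition state should sit midway. The forecaster pictured H9 in a long bridge between C9 and C2, with H9-C2 close to H9-C9 in length. The forecaster reasoned that O5 would turn basic only as H9 arrived, so O3-H3 should stretch less than H9-C9.

What has to be known next is whether one transition state links the two ends. The path has a single stage, and its transition state has a single imaginary frequency of 1488i cm-1. Which bonds carry that motion? O3-H3 makes up 31% of the stretching of the four forming and breaking bonds in the imaginary mode, and H3-O5 makes up 30% of the stretching of the four forming and breaking bonds in the imaginary mode. At H9, H9-C2 makes up 20% of the stretching of the four forming and breaking bonds in the imaginary mode, and H9-C9 makes up 19% of the stretching of the four forming and breaking bonds in the imaginary mode.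

Where then does H9 stand between its two carbons? The path opens with an H9-C9 distance of 1.11 Å at the reactant end of the path and reaches an H9-C9 distance of 1.34 Å at the transition state. On the other side of H9 the structure has an H9-C2 distance of 1.34 Å. The forecast of 1.40 Å for H9-C2 came out 0.06 Å too long, which counts as a hit.

What of H3, between its two oxygens? Toward O5 the structure shows an H3-O5 distance of 1.18 Å. The hydroxyl group of partner A opens the path with an O3-H3 distance of 0.97 Å at the reactant end of the path, and next comes an O3-H3 distance of 1.20 Å at the transition state. The forecast of 1.15 Å for O3-H3 came out 0.05 Å too short, which counts as a hit.

Bond orders and charges need a scale before they can be read: charges are IAO charges and bond orders are Wiberg bond orders in the IAO basis, at B3LYP-D3(BJ)/def2-SVP. How far has each bond come? For the two bonds that form, the bond order of H9-C2 at the transition state, 0.47, and that of H3-O5, 0.45, are about the same. For the two that break, the bond order of H9-C9 at the transition state, 0.47, and that of O3-H3, 0.43, are about the same. The carbon-oxygen bonds stand with C9-O3 with a bond order of 1.34 at the transition state and C2-O5 with a bond order of 1.31. On average the four forming and breaking bonds stand at 50% of their change in bond order, and the structure has a synchronicity of 0.99 at the transition state. At the transition state, H9-C2, H3-O5, H9-C9 and O3-H3 are about equally far along. The blind forecast that the transition state would be central holds: this is a central transition state.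

Does charge move between the partners at this point? Partner A has given up 0.21 e of charge at the transition state, and partner B has taken up 0.21 e of charge at the transition state. The carbon that gives up H9 goes from C9 with a charge of -0.17 e at the reactant end of the path to C9 with a charge of 0.01 e at the transition state. The carbon that takes it up goes from C2 with a charge of 0.28 e at the reactant end of the path to C2 with a charge of 0.14 e at the transition state. Two orbital gaps can be read next: the gap from the HOMO of partner B to the LUMO of partner A at B3LYP-D3(BJ)/def2-SVP, 7.8 eV, is larger than the gap from the HOMO of partner A to the LUMO of partner B at B3LYP-D3(BJ)/def2-SVP, 6.4 eV.

What does the geometry cost each partner? An energy scale comes in here: the level is B3LYP-D3(BJ)/def2-TZVP//B3LYP-D3(BJ)/def2-SVP in the gas phase and the energies are given in electronic energy, unless something else is named; a barrier is counted from the complex of the two partners. The electronic distortion energy of partner A at B3LYP-D3(BJ)/def2-SVP in the gas phase, 48.3 kcal/mol, is larger than that of partner B, 15.7 kcal/mol. Against these distortions stands an electronic interaction energy of -43.7 kcal/mol between the two distorted partners at the transition state at B3LYP-D3(BJ)/def2-SVP in the gas phase. The step as a whole comes with a reaction energy in electronic energy between the minima at the two ends of the path at B3LYP-D3(BJ)/def2-TZVP//B3LYP-D3(BJ)/def2-SVP in the gas phase that comes to 6.0 kcal/mol.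

How high is the climb from the complex? The calculation gives a barrier of 33.0 kcal/mol in electronic energy above the complex of the two partners at B3LYP-D3(BJ)/def2-TZVP//B3LYP-D3(BJ)/def2-SVP in the gas phase. The blind forecast of 40.0 kcal/mol for the barrier in electronic energy above the complex of the two partners at B3LYP-D3(BJ)/def2-TZVP//B3LYP-D3(BJ)/def2-SVP in the gas phase came out 7.0 kcal/mol too high.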